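`CC(=O)[CH:2]=[N+:6]=[N-:1].C[C:9]#[C:8]C1CCC1`

Five atoms make the ring in which the bonds change: C2, N6 and N1 from one molecule, C8 and C9 from the other. I write the reaction down now, so each label has its place: `CC(=O)[CH:2]=[N+:6]=[N-:1].C[C:9]#[C:8]C1CCC1>>CC(=O)[C@H:2]1[N:6]=[N:1][C:8](C2CCC2)=[C:9]1C`. The step drawn here, read from left to right, is a 1,3-dipolar cycloaddition of a diazo compound to an alkyne.

I read the first molecule. C2 carries one hydrogen and a carbonyl group, and it is double-bonded to N6. N6 holds the formal plus charge. N1 sits at the end of the chain and holds the formal minus charge. Now the second molecule. C9 carries a methyl group, C8 carries a cyclobutyl ring, and the two are joined by a triple bond.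

I pair the ends. C2 goes to C9. N1 goes to C8. Two bonds form: C2-C9 and N1-C8. The ring closes with those two. I check what else the drawing shows. C2-N6 drops to a single bond. C9-C8 is drawn triple on the left and double on the right. N6-N1 is drawn double on both sides. The formal charges are gone from the right side. C2 keeps its hydrogen and its carbonyl group, and it is now a stereocentre.

That settles the drawing. I need numbers now, so I fix what they mean. What follows is electronic energy at B3LYP-D3(BJ)/def2-SVP in the gas phase, with each barrier counted from the complex of the two partners, wherever nothing else is named. Bond orders are Wiberg bond orders in the IAO basis and charges are IAO charges.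

I look at C2 and C9, and at N1 and C8. 24% into the stretch of the path in which the bonds change, the electronic energy at B3LYP-D3(BJ)/def2-SVP in the gas phase stands at 22.1 kcal/mol above the complex of the two partners; C2-C9 is 2.39 Å long (bond order 0.18), N1-C8 is 2.31 Å long (0.19).

Where on the stretch in which C2-C9 and N1-C8 change does the transition state lie? The transition state comes at 34% of the stretch of the path in which the bonds change. How high is the barrier to making C2-C9 and N1-C8? The calculation gives a barrier that comes to 23.3 kcal/mol above the complex of the two partners, in electronic energy at B3LYP-D3(BJ)/def2-SVP in the gas phase. The same transition state carries a barrier that comes to 25.6 kcal/mol above the complex of the two partners, in electronic energy at ωB97M-V/def2-TZVP//B3LYP-D3(BJ)/def2-SVP in the gas phase. How far have the bonds around C2, C9, N1 and C8 changed at the transition state? Judged by how far the bond changes have come at the transition state, 28% on average (under 40% early, over 60% late), the transition state is early; the per cent of the stretch says where it lies on the way, which is another measure.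

I stay with C2-C9 and N1-C8 and go on along the path. 75% into the stretch of the path in which the bonds change, the electronic energy at B3LYP-D3(BJ)/def2-SVP in the gas phase stands at 4.1 kcal/mol below the complex of the two partners; C2-C9 is 1.75 Å long (bond order 0.84), N1-C8 is 1.81 Å long (0.79). From the point at 75% of that stretch the energy has 33.5 kcal/mol yet to fall to the minimum at the product end of the path. The step carries a reaction energy of -37.6 kcal/mol between the minima at the two ends of the path, in electronic energy at B3LYP-D3(BJ)/def2-SVP in the gas phase.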